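`O=[N+]([O-])c1cccc([C:5]2=[CH:3][C@H:2]3O[C@@H:8]2[CH:9]=[CH:7]3)c1`

A benzene ring carrying a nitro group meta to its point of attachment sits on C5, one of the reacting carbons of the step `O=[N+]([O-])c1cccc([C:5]2=[CH:3][C@H:2]3O[C@@H:8]2[CH:9]=[CH:7]3)c1>>O=[N+]([O-])c1cccc([C:5]#[CH:3])c1.o1[cH:2][cH:7][cH:9][cH:8]1`. As drawn, from left to right, this step is a retro-Diels-Alder loss of an alkyne from a 7-oxanorbornadiene to a furan. The nitrogen of the nitro group bears a formal positive charge and one of its oxygens a formal negative charge, and neither atom belongs to the reacting set. C5 is doubly bonded to C3, and C3 carries one hydrogen. This double bond is held between two bridgehead carbons: C3 is bonded to C2, and C5 is bonded to C8. C2 and C8 each carry one hydrogen, and both are bonded to the bridging oxygen. The remaining bridge is the pair C7 and C9, joined by a double bond, with C7 bonded to C2 and C9 bonded to C8; each of these two carbons carries one hydrogen. The six carbons C2, C3, C5, C8, C9 and C7 form a six-membered ring, and the oxygen bridge divides it into two five-membered rings, each containing the oxygen. Two bonds break: C2-C3 and C8-C5. The pair C3 and C5 leaves as a separate molecule in which C5-C3, drawn double in the reactant, is a triple bond, with the benzene ring on C5 and hydrogen on C3. In the other fragment, C2-C7 and C9-C8 gain double-bond character and C7-C9 drops to a single bond. The oxygen, C2, C7, C9 and C8 now form the five-membered furan ring, each carbon bearing one hydrogen. Gas phase, electronic energies, barriers from the reactant at its lowest located minimum; the geometries come from B3LYP-D3(BJ)/def2-SVP. +4.1 kcal/mol: by so much this step's barrier moves from M06-2X/def2-TZVP, 37.5 kcal/mol, to ωB97M-V/def2-TZVP, 41.6 kcal/mol. For that change the class's median is +3.8 kcal/mol over 153 steps computed alike; eight of ten lie between +3.4 kcal/mol and +4.3 kcal/mol; this step lies inside that span. For a next step of this class computed alike: add the class's median to the barrier at M06-2X/def2-TZVP and allow for 0.5 kcal/mol: so near the sum came to the barrier at ωB97M-V/def2-TZVP in eight of ten or more of these steps. For this step too the sum came within the allowance: 41.3 kcal/mol, 0.3 kcal/mol from its barrier at ωB97M-V/def2-TZVP.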